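The bonds to be made in `CC(=O)[C:5](C)=[N+:3]=[N-:6].Cl[C:1]#[CH:4]>>CC(=O)[C@@:5]1(C)[N:3]=[N:6][C:1](Cl)=[CH:4]1` are C5-C4 and N6-C1, and no bond is broken outright. What changes besides is bond order: C5-N3 drops to a single bond, and C4-C1 drops to a double bond. N3-N6 is drawn as a double bond on both sides of the arrow. The diazo partner `CC(=O)[C:5](C)=[N+:3]=[N-:6]` carries an acetyl group and a methyl group on C5, which is double-bonded to N3; N3 bears a formal positive charge and the terminal N6 a formal negative charge. The other partner, `[CH:4]#[C:1]Cl`, is a terminal alkyne in which C1 bears the chlorine and C4 bears the hydrogen. The two ends of the triple bond differ, and the reaction as drawn joins C5 to the hydrogen-bearing C4 and N6 to the chlorine-bearing C1. The diazo partner contributes three atoms in a row, C5, N3 and N6, and the alkyne contributes two, C1 and C4. At the saddle point these reacting atoms form a ring of five atoms, and the acetyl carbonyl is s-trans to the reacting C5-N3 double bond. The product `CC(=O)[C@:5]1(C)[CH:4]=[C:1](Cl)[N:6]=[N:3]1` is a five-membered ring of three carbons and two nitrogens, with N3 doubly bonded to N6 and C1 doubly bonded to C4. The formal charges of the diazo unit are gone from this drawing. C5 is now a saturated ring carbon with four different substituents: the acetyl group, the methyl group, N3 and C4. The acetyl carbonyl is drawn alike on both sides of the arrow. How high is the barrier to this one saddle point, and how far does the figure differ from one setting to another?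

No structure was relaxed in a solvent: each number there rests on single points at the gas-phase geometries and is set against the gas phase; energies are electronic, at B3LYP-D3(BJ)/def2-SVP, the barrier counted from the complex of the two partners; 0.5 kcal/mol or less counts as about the same. The calculation arrives at a barrier of 19.8 kcal/mol in the gas phase. In the conductor-like model acetonitrile raises the barrier by 0.3 kcal/mol and toluene raises it by 0.2 kcal/mol: both count as about the same as in the gas phase. In SMD acetonitrile lowers the barrier by 0.9 kcal/mol and toluene lowers it by 0.8 kcal/mol. For acetonitrile SMD leaves the barrier 1.2 kcal/mol below the conductor-like model's, the larger of the two gaps between the models. By charge is meant the IAO charge. The labelled atoms are C5, N3 and N6 of the diazo unit and C1 and C4 of the alkyne, and the bonds that change at them are the new bonds C5-C4 and N6-C1, then C5-N3, which drops to a single bond, C4-C1, which drops to a double bond, and N3-N6, whose computed bond order changes though it is drawn double on both sides. At the transition state the labelled atoms bear 0.19 e less charge, signs aside, than at the reactant end of the path. Of every 100 steps computed alike whose labelled atoms bear over 0.10 e less charge, signs aside, at the transition state, acetonitrile in the conductor-like model lowers the barrier in 31, leaves it about the same in 36 and raises it in 33: this step is one of the 36 with about the same barrier; in SMD acetonitrile lowers this step's barrier.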